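Bonds to make and break, read off the labels of the step: `C1CC([C:1]2=[CH:4][CH2:6]O[CH2:9]2)C1>>C1CC([c:1]2[cH:4][cH:6]o[cH:9]2)C1.[H][H]`. The step drawn here, read from left to right, is a loss of dihydrogen from a five-membered ring (a 1,4-elimination across the ring). On the left stands a single molecule, `[CH:4]1=[C:1](C2CCC2)[CH2:9]O[CH2:6]1`: a dihydrofuran with a cyclobutyl group on the alkene carbon C1. On the right stand two molecules, the furan `[cH:6]1[cH:4][c:1](C2CCC2)[cH:9]o1` and dihydrogen `[H][H]`. H9-H6 forms, joining two hydrogens that start on separate carbons. C9-H9 breaks, and C6-H6 breaks. C9 and C6 are the two methylene carbons of the ring, each attached to the ring oxygen. The two ends are different as drawn: C9 is bonded to C1, the alkene carbon with the cyclobutyl group, while C6 is bonded to C4, an alkene carbon bearing a hydrogen. In the drawing, C9-C1 rises to a double bond. C4-C6 rises to a double bond as well. C1-C4 drops to a single bond. The two reaction energies told here are taken between the separate, relaxed molecules of the two sides, as the product side's energy less the reactant side's; everything here is at B3LYP-D3(BJ)/def2-SVP in the gas phase, the geometries and harmonic frequencies too; in this class one molecule becomes two. This step's reaction energy: 13.4 kcal/mol in electronic energy, 5.8 kcal/mol with zero-point energy; the correction is -7.6 kcal/mol. Zero-point energy is what vibrations hold even at absolute zero; one molecule ends as two, so some vibrations have turned into free motion, and the product side holds less zero-point energy. Over 8,144 computed steps of every class in which one molecule becomes two (up to 24 non-hydrogen atoms), around a median of -3.8 kcal/mol, four in five of the corrections lie from -5.0 kcal/mol to -2.4 kcal/mol; a step of an unknown class can go by this: take 3.8 kcal/mol off its electronic reaction energy, give or take 1.4 kcal/mol. Counting this class alone, 210 steps give a median correction of -7.7 kcal/mol, four in five between -8.9 kcal/mol and -7.6 kcal/mol; the step told here stands at the upper end of that range. The reaction energy with zero-point energy of a further step of this class is estimated by its electronic reaction energy less 7.7 kcal/mol, the margin being 1.2 kcal/mol, as far as that range reaches from the median; a margin here is on the correction alone, not on the reaction energy's own accuracy. On this step, by the count of molecules alone, 13.4 kcal/mol less 3.8 kcal/mol gives 9.6 kcal/mol, 3.8 kcal/mol from the computed 5.8 kcal/mol: outside the count's margin of 1.4 kcal/mol. The class's rule, worked likewise: 13.4 kcal/mol less 7.7 kcal/mol gives 5.7 kcal/mol, 0.1 kcal/mol from the computed 5.8 kcal/mol, inside the class's margin of 1.2 kcal/mol; on this step the class's rule is the closer of the two.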